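`Fc1cccc([N:9]=[N+:2]=[N-:5])c1.O=[N+]([O-])[CH:4]=[CH2:8]`

The ring of atoms in which the bonds change has five members, N9, N2 and N5 of the azide chain and C4 and C8 of the alkene, in `Fc1cccc([N:9]=[N+:2]=[N-:5])c1.O=[N+]([O-])[CH:4]=[CH2:8]>>O=[N+]([O-])[C@@H:4]1[N:9](c2cccc(F)c2)[N:2]=[N:5][CH2:8]1`. As drawn, from left to right, this step is a 1,3-dipolar cycloaddition of an azide to an alkene. On the left, N9 carries the fluorophenyl ring, N2 is the central nitrogen with a formal positive charge and N5 is the terminal nitrogen with a formal negative charge. C4 carries the nitro group, and C8 is the methylene end of the alkene.

On the right the five atoms stand in one ring, closed by two new bonds: N9-C4 forms and N5-C8 forms. Each new bond joins an end of the azide chain to a carbon of the alkene: the nitrogen with the aryl group goes to the carbon with the nitro group, and the terminal nitrogen goes to the methylene carbon. In the drawing, N9-N2 drops to a single bond and C4-C8 drops to a single bond, while N2 and N5 are joined by a double bond on both sides of the arrow. The formal charges of N2 and N5 are gone on the right, those of the nitro group stay, and C4 is a stereocentre. No atom leaves.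

The drawing fixes the atoms and the bonds; what it leaves open is the path between its two sides. For what comes, unless something else is named, barriers are counted from the complex of the two partners and given in electronic energy, in the gas phase, at B3LYP-D3(BJ)/def2-SVP. The bond orders are of Wiberg's kind, in the IAO basis and the charges are IAO charges.

Where does the transition state lie? The transition state lies at 44% of the stretch of the path in which the bonds change. The atoms to look at there are N9 and C4 on one side and N5 and C8 on the other: at 44% of the stretch of the path in which the bonds change, the electronic energy at B3LYP-D3(BJ)/def2-SVP in the gas phase is 17.5 kcal/mol above the complex of the two partners, with N9-C4 at 2.18 Å (bond order 0.31), N5-C8 at 1.98 Å (0.46).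

How high is that barrier? The calculation puts the climb at a 17.5 kcal/mol barrier above the complex of the two partners, in electronic energy at B3LYP-D3(BJ)/def2-SVP in the gas phase. Beside it stands a 21.7 kcal/mol barrier above the complex of the two partners, in electronic energy at ωB97M-V/def2-TZVP//B3LYP-D3(BJ)/def2-SVP in the gas phase.

How far have the two forming bonds come at the transition state? The two forming bonds have made 38% of their change in bond order at the transition state, on average: by that measure (under 40% early, over 60% late) it is early; where it lies on the way, in per cent of the stretch, is another measure. Along the path the bonds change in one stage.

Then the same two bonds, N9-C4 and N5-C8, are the ones to read: at 97% of the stretch of the path in which the bonds change, the electronic energy at B3LYP-D3(BJ)/def2-SVP in the gas phase is 11.5 kcal/mol below the complex of the two partners, with N9-C4 at 1.56 Å (bond order 0.91), N5-C8 at 1.49 Å (0.98). The point at 97% of that stretch is not the path's end: its energy stands 10.5 kcal/mol above the minimum at the product end of the path. The step has a reaction energy that comes to -22.0 kcal/mol between the minima at the two ends of the path, in electronic energy at B3LYP-D3(BJ)/def2-SVP in the gas phase.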